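`CC(C)(C)[C:8]1=[CH:1][CH:2]=[CH:9]C1.N#C[C:3]#[CH:6]`

Let us start with what is on the board. In the ring, C8 carries a tert-butyl group, while C1, C2 and C9 each carry one hydrogen. C8-C1 and C2-C9 are the two double bonds of a five-membered ring, and a methylene links C9 back to C8. On the alkyne, C3 carries the cyano group and C6 carries a hydrogen.

We write the step out as `CC(C)(C)[C:8]1=[CH:1][CH:2]=[CH:9]C1.N#C[C:3]#[CH:6]>>CC(C)(C)[C@@:8]12C[C@@H:9]([CH:2]=[CH:1]1)[C:3](C#N)=[CH:6]2`.

As drawn, from left to right, this step is a Diels-Alder reaction with an alkyne as the dienophile.

Two bonds form, C8-C6 and C9-C3. C8-C1 drops to a single bond, and so does C2-C9. C1-C2 rises to a double bond, and the triple bond C6-C3 drops to a double bond. At the transition state the reacting atoms form a ring of six atoms.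

How high should the climb be? From the structures one would expect the cyano group to pull the alkyne's empty orbital down strongly, and that should favour the addition. The forecaster reasoned that the ring would hold the diene ready in its reactive shape, so the penalty for reaching that shape should be small. The tert-butyl group would get in the alkyne's way somewhat and should raise the climb slightly.

And the far end of the step? The forecaster reasoned that one pi bond of the alkyne and one of the diene would turn into two single bonds. It expected the new double bond to stay conjugated with the cyano group, and it concluded that the reaction would run strongly downhill.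

Before any number, we agree that here the level is ωB97M-V/def2-TZVP//B3LYP-D3(BJ)/def2-SVP in the gas phase, energies are told in electronic energy and a barrier is measured from the separated molecules, save where something else is named.

For this saddle point the calculation gives a barrier of 15.6 kcal/mol above the separated molecules, in electronic energy at ωB97M-V/def2-TZVP//B3LYP-D3(BJ)/def2-SVP in the gas phase.

The blind forecast of 14.0 kcal/mol for the barrier in electronic energy above the separated molecules at ωB97M-V/def2-TZVP//B3LYP-D3(BJ)/def2-SVP in the gas phase came out 1.6 kcal/mol too low, which counts as a hit.

Now we go through the kinds of energy, one at a time. The next entry on our board is a barrier of 16.7 kcal/mol above the separated molecules, in electronic energy with zero-point energy at ωB97M-V/def2-TZVP//B3LYP-D3(BJ)/def2-SVP in the gas phase. Beside it we write a barrier of 16.0 kcal/mol above the separated molecules, in enthalpy at ωB97M-V/def2-TZVP//B3LYP-D3(BJ)/def2-SVP in the gas phase. Then comes a barrier of 28.4 kcal/mol above the separated molecules, in free energy (harmonic, 1 atm) at ωB97M-V/def2-TZVP//B3LYP-D3(BJ)/def2-SVP in the gas phase.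

The treatment of low modes after Grimme places each vibration's entropy between that of a harmonic oscillator and that of a free rotor, the softer the vibration the closer to the rotor, while zero-point energy and enthalpy stay harmonic.

With that treatment we have a barrier of 28.6 kcal/mol above the separated molecules, in free energy (low modes after Grimme, 1 atm) at ωB97M-V/def2-TZVP//B3LYP-D3(BJ)/def2-SVP in the gas phase.

The standard state is the remaining choice. Here the entry is a barrier of 26.5 kcal/mol above the separated molecules, in free energy (harmonic, 1 M) at ωB97M-V/def2-TZVP//B3LYP-D3(BJ)/def2-SVP in the gas phase. Its partner on the board is a barrier of 26.7 kcal/mol above the separated molecules, in free energy (low modes after Grimme, 1 M) at ωB97M-V/def2-TZVP//B3LYP-D3(BJ)/def2-SVP in the gas phase.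

Where does the count begin? So far it has begun at the separated molecules. The two partners can also meet in a complex, and that minimum is a starting point of its own. From there the calculation has a barrier of 19.2 kcal/mol above the complex of the two partners, in electronic energy at ωB97M-V/def2-TZVP//B3LYP-D3(BJ)/def2-SVP in the gas phase. The same zero also yields a barrier of 21.5 kcal/mol above the complex of the two partners, in free energy (low modes after Grimme, 1 M) at ωB97M-V/def2-TZVP//B3LYP-D3(BJ)/def2-SVP in the gas phase.

Where does the step lead?

The path ends with a reaction energy of -36.9 kcal/mol between the minima at the two ends of the path, in electronic energy at ωB97M-V/def2-TZVP//B3LYP-D3(BJ)/def2-SVP in the gas phase.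

The geometry level has a reaction energy of -32.9 kcal/mol between the minima at the two ends of the path, in electronic energy at B3LYP-D3(BJ)/def2-SVP in the gas phase.

The relaxed molecules give a reaction energy of -40.5 kcal/mol between the separate, relaxed molecules of the two sides, in electronic energy at ωB97M-V/def2-TZVP//B3LYP-D3(BJ)/def2-SVP in the gas phase.

The blind forecast of -42.0 kcal/mol for the reaction energy in electronic energy between the separate, relaxed molecules of the two sides at ωB97M-V/def2-TZVP//B3LYP-D3(BJ)/def2-SVP in the gas phase came out 1.5 kcal/mol too low, which counts as a hit.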